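`C/[C:1]([CH3:2])=[CH:7]/[CH:5]=[N:6]/Cc1ccccc1`

Working outward from the reacting atoms, a benzyl group sits on N6, and C2 is a methyl carbon on C1, which bears a second methyl group; the reaction as drawn is `C/[C:1]([CH3:2])=[CH:7]/[CH:5]=[N:6]/Cc1ccccc1>>C[C:1](=[CH2:2])/[CH:7]=[CH:5]\[NH:6]Cc1ccccc1`.

The step drawn here, read from left to right, is a [1,5] sigmatropic shift of hydrogen from a methyl group, cis to the imine carbon and facing the lone pair of nitrogen, to the nitrogen of a 1-azadiene, giving a dienamine.

The left-hand molecule, `CC(C)=C/C=N/Cc1ccccc1`, is the azadiene: N6 and C5 share a double bond, C7 and C1 share another, and the single bond C7-C5 links them. H2 is one of the three hydrogens on C2, and N6 holds no hydrogen at all on this side. The right-hand molecule, `[CH2:2]=[C:1](C)/[CH:7]=[CH:5]\[NH:6]Cc1ccccc1`, is the dienamine: its diene runs through C2, C1, C7 and C5, and N6 hangs on C5 as an amine nitrogen. One bond is new on the product side, H2-N6, and one is gone, H2-C2. Along the chain the drawing changes at every link: C2-C1 rises to a double bond, C1-C7 drops to a single bond, C7-C5 rises to a double bond, and C5-N6 drops to a single bond. C2 ends as a methylene end with two hydrogens. The double bond between C7 and C5 is drawn cis, with C1 and N6 on the same side of it.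

The geometries, the harmonic frequencies and the energies all come from one level, B3LYP-D3(BJ)/def2-SVP in the gas phase; in this class one molecule becomes another; each reaction energy is the difference between the reactant and the product, each at its lowest located minimum: what the product side has, less what the reactant side has; 298.15 K, every species an ideal gas at 1 atm. This step has an electronic reaction energy of 2.6 kcal/mol; in free energy it stands at 4.2 kcal/mol: a correction of +1.6 kcal/mol. +0.7 kcal/mol is the entropy term by itself: with the count of molecules unchanged, translation carries over and rotation nearly so; zero-point energy and thermal enthalpy make up the other +0.9 kcal/mol of the correction. Whatever the class, over 14,077 computed steps in which one molecule becomes another, the largest with 26 non-hydrogen atoms, the corrections centre on a median of 0.0 kcal/mol, with four in five between -1.7 kcal/mol and +2.8 kcal/mol; a step of an unknown class can go by its electronic reaction energy alone, give or take 2.8 kcal/mol. +1.2 kcal/mol is the median correction of 71 counted steps of this one class; four in five of them lie from +0.7 kcal/mol to +2.0 kcal/mol; this step lies inside that range. With the class known, add 1.2 kcal/mol to a further step's electronic reaction energy to get the one in free energy, with a margin of 0.8 kcal/mol, as far as that range reaches from the median; the two margins come from how far the corrections scatter; the error of the level itself is in neither. Worked on this step, the rule by the count of molecules keeps 2.6 kcal/mol; computed: 4.2 kcal/mol; 1.6 kcal/mol apart, inside the count's margin of 2.8 kcal/mol. The class's rule, worked likewise: 2.6 kcal/mol plus 1.2 kcal/mol gives 3.8 kcal/mol, 0.4 kcal/mol from the computed 4.2 kcal/mol, inside the class's margin of 0.8 kcal/mol; of the two the class's rule lands nearer.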